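`C[Si](C)(C)[CH:2]=[N+:5]=[N-:3].CS[CH:7]=[CH2:6]`

The ring of reacting atoms at the saddle point has five members, C2, N5, N3, C6 and C7, and they come from the two molecules in `C[Si](C)(C)[CH:2]=[N+:5]=[N-:3].CS[CH:7]=[CH2:6]>>CS[C@@H:7]1[C@@H:2]([Si](C)(C)C)[N:5]=[N:3][CH2:6]1`.

As drawn, from left to right, this step is a 1,3-dipolar cycloaddition of a diazo compound to an alkene.

I read the left side one molecule at a time. `C[Si](C)(C)[CH:2]=[N+:5]=[N-:3]` is trimethylsilyldiazomethane: a chain of three atoms, C2, N5 and N3, with C2 doubly bonded to N5 and N5 doubly bonded to N3. N5 carries the formal plus charge, and N3, at the end of the chain, carries the formal minus charge. `[CH2:6]=[CH:7]SC` is methyl vinyl sulfide, with C7 and C6 joined by a double bond.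

What sits on the reacting atoms? C2 holds one hydrogen and the trimethylsilyl group, attached through silicon. C7 holds one hydrogen and the methylthio group, attached through sulfur. C6 is a bare methylene end, with two hydrogens and nothing else. N5 and N3 hold no substituent at all.

Now the bonds. Two bonds form. C2-C7 joins the silicon-bearing carbon to the sulfur-bearing carbon, and N3-C6 joins the end nitrogen to the methylene end. C2-N5 drops to a single bond. C7-C6 drops to a single bond. N5-N3 is drawn double on both sides of the arrow, and the formal charges on N5 and N3 are gone on the right. Nothing leaves: every atom on the left turns up on the right, and no hydrogen changes its place.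

The product `CS[C@H:7]1[CH2:6][N:3]=[N:5][C@@H:2]1[Si](C)(C)C` is a single ring of five atoms with a nitrogen-nitrogen double bond in it. Walking round it, the order is C2, N5, N3, C6, C7 and back to C2. The trimethylsilyl group on C2 and the methylthio group on C7 stand on adjacent ring carbons, and each of these two carbons keeps its one hydrogen. C6 is the ring's methylene, attached to N3. C2 and C7 are both stereocentres, each drawn with a defined configuration.

At B3LYP-D3(BJ)/def2-SVP in the gas phase: electronic energies, counted from the complex of the two partners; a bond's progress is the share made of its change in Wiberg bond order between the path's two ends. This step's barrier is 23.9 kcal/mol and its reaction energy -20.1 kcal/mol. The saddle point has C2-C7 at 2.22 Å (bond order 0.38) and N3-C6 at 2.20 Å (bond order 0.37). On the mean the two forming bonds have come 38% of their way at the saddle point; the 657 steps of its class computed alike show a median of 34%, eight of ten between 27% and 39%: this step lies at the upper edge of that span, within a point of its end. These steps split at their median reaction energy, -23.3 kcal/mol: the more downhill half has its saddle points at a median of 32%, the other half at 37%: in this class the bonds have come less far at the saddle points of the more downhill steps; this step is of the less downhill half. Taken class by class, 87 classes computed alike: the classes' saddle points lie at a median of 27% in the third with the most downhill median reaction energies (-107.9 kcal/mol to -31.5 kcal/mol), 39% in the middle third, 51% in the third at the uphill end (-9.5 kcal/mol to +39.7 kcal/mol); this step's class, at -23.3 kcal/mol, belongs to the middle third; for related steps textbooks know this direction, the more downhill the earlier the saddle point, as the Hammond postulate. Eight of ten or more of the steps of this step's class keep within 7 points of its median; allow for as much on a next step of the class; less far the more downhill that next step is. For steps of this kind the more reliable ωB97M-V/def2-TZVP puts the reaction energy about 8 kcal/mol lower than B3LYP-D3(BJ)/def2-SVP does, which would make it about -28 kcal/mol for this step. At ωB97M-V/def2-TZVP the median reaction energy for this step's class would be about -31 kcal/mol in place of -23.3 kcal/mol.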